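How far along its path does the saddle point of the step `c1ccc([C:8]#[N+:3][CH2-:6])cc1.COC[C:9]#[N:1]>>COC[C:9]1=[N:1][CH2:6][N:3]=[C:8]1c1ccccc1` lie, and where does it stand among the steps of its class?

Two bonds have to be made, C8-C9 and C6-N1, and none of the drawn bonds has to be broken outright. C8-C9 joins the carbon that bears the phenyl ring to the nitrile carbon of the other molecule. C6-N1 joins the methylene carbon to the nitrile nitrogen. C9-N1 drops to a double bond. C6-N3 is drawn as a single bond on both sides of the arrow.

The two reactants are the nitrile ylide `[CH2-][N+]#Cc1ccccc1` and the nitrile `COCC#N`, and the product is `COCC1=NCN=C1c1ccccc1`. The step drawn here, read from left to right, is a 1,3-dipolar cycloaddition of a nitrile ylide to a nitrile.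

Take the ylide atom by atom. Its chain runs from the phenyl ring through C8 and N3 to C6. C8 has the phenyl ring directly on it and is joined to N3 by a triple bond as drawn. N3 carries the formal positive charge and bears no group beyond its two neighbours in the chain. C6 carries the formal negative charge and two hydrogens, and it ends the chain with no substituent. The ylide therefore offers C8 and C6 as the ends that take up the new bonds, with N3 between them.

In the nitrile, C9 and N1 are joined by a triple bond as drawn. N1 is a terminal atom with no substituent. C9 bears a methoxymethyl group: a methylene carbon is bonded directly to C9, and the oxygen on that carbon carries a methyl group. The oxygen is thus one atom removed from C9.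

The product holds one ring of five atoms, running C8, C9, N1, C6, N3 and back to C8. C9-N1 is a double bond there, and another double bond joins N3 to C8. C6 is the methylene carbon of the ring, between the nitrogens N1 and N3. The phenyl ring stands on C8 and the methoxymethyl group on C9, so the two substituents are on adjacent ring carbons, linked by the new bond C8-C9.

Each new bond thus links an end of the ylide with an end of the nitrile: C8 with C9, and C6 with N1. The question for the path is how far C8-C9 and C6-N1 have come at the saddle point.

Energies are electronic, at B3LYP-D3(BJ)/def2-SVP in the gas phase, counted from the complex of the two partners; how far a bond has come means the share made of its change in Wiberg bond order between the path's two ends. This step's barrier is 9.9 kcal/mol and its reaction energy -53.1 kcal/mol. The saddle point in numbers: C8-C9 2.27 Å (bond order 0.28) and C6-N1 2.33 Å (bond order 0.23). There the two forming bonds have come 24% of their way on the mean; in its class, 32 steps computed alike, the median is 23% and eight of ten lie between 18% and 24%: this step lies at the upper edge of that span, within a point of its end. Halved at the median of their reaction energies, -57.0 kcal/mol, these steps show a median of 22% at the saddle points of the more downhill half and of 24% in the other half: in this class the bonds have come less far at the saddle points of the more downhill steps; this step is of the less downhill half. Three classes computed alike, in the order of their median reaction energies, each with that median and with the median of how far the bonds have come at its saddle points: this step's own class, 32 steps: -57.0 kcal/mol, 23%; 62 steps of the kind a 1,3-dipolar cycloaddition of a nitrone to an imine: -12.4 kcal/mol, 44%; 344 steps of the kind a [1,7]-sigmatropic hydrogen shift: -0.8 kcal/mol, 50%. Within 5 points of the median of this step's class: there lie eight of ten or more of its steps, and so much a next step of the class has to allow for; less far the more downhill that next step is.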